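In the furan `CC[c:4]1o[cH:6][cH:1][cH:9]1` an ethyl group sits on ring carbon C4, beside the ring oxygen. C6, on the far side of that oxygen, carries a hydrogen. In the aldehyde `N#Cc1cccc([CH:2]=[O:5])c1` the carbonyl carbon C2 is bonded to an aryl ring, and that ring bears a cyano group meta to the aldehyde. The whole step as drawn is `CC[c:4]1o[cH:6][cH:1][cH:9]1.N#Cc1cccc([CH:2]=[O:5])c1>>CC[C@@:4]12O[C@@H:6]([CH:1]=[CH:9]1)[C@@H:2](c1cccc(C#N)c1)[O:5]2`.

As drawn, from left to right, this step is a hetero-Diels-Alder reaction of a diene with a heterodienophile.

Two bonds form, C6-C2 and C4-O5. C2-O5 drops to a single bond, C6-C1 and C9-C4 drop to single bonds, and C1-C9 rises to a double bond. In the product C4 holds the ethyl group and two oxygens. The path here is the endo one, and its reacting atoms form a ring of six atoms at the transition state.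

The forecaster reasoned that the furan would give up the special stability of its ring. It reasoned that the aldehyde would give up a strong carbon-oxygen pi bond. It judged this loss to be much larger than for an alkene partner. The forecaster thought that the cyano group would make the carbonyl a better acceptor and lower the barrier somewhat. It expected these losses to push the barrier up against the two new single bonds and the reaction to still run downhill.

Now for numbers on this step. Unless something else is named, barriers are counted from the separated molecules and given in electronic energy, in the gas phase, at ωB97M-V/def2-TZVP//B3LYP-D3(BJ)/def2-SVP. The calculation gives a barrier of 19.9 kcal/mol above the separated molecules, in electronic energy at ωB97M-V/def2-TZVP//B3LYP-D3(BJ)/def2-SVP in the gas phase. As for the climb, the blind forecast of 29.0 kcal/mol for the barrier in electronic energy above the separated molecules at ωB97M-V/def2-TZVP//B3LYP-D3(BJ)/def2-SVP in the gas phase came out 9.1 kcal/mol too high.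

The method can be swapped while the geometries stay put. Keeping the structures of the saddle point and of the minima on both sides as B3LYP-D3(BJ)/def2-SVP gave them, the barrier in electronic energy above the separated molecules in the gas phase is 19.5 kcal/mol at B3LYP-D3(BJ)/def2-SVP, 18.1 kcal/mol at B3LYP-D3(BJ)/6-31G(d), 20.0 kcal/mol at M06-2X/6-311+G(d,p), 22.8 kcal/mol at ωB97X-D/def2-TZVP and 19.9 kcal/mol at ωB97M-V/def2-TZVP. Taking these one at a time, going from B3LYP-D3(BJ)/def2-SVP to B3LYP-D3(BJ)/6-31G(d)//B3LYP-D3(BJ)/def2-SVP, in electronic energy in the gas phase, lowers the barrier, counted from the separated molecules, by 1.4 kcal/mol. Next, going from B3LYP-D3(BJ)/def2-SVP to M06-2X/6-311+G(d,p)//B3LYP-D3(BJ)/def2-SVP, in electronic energy in the gas phase, moves the barrier, counted from the separated molecules, by 0.5 kcal/mol: the two values count as about the same. The remaining comparison is this: going from B3LYP-D3(BJ)/def2-SVP to ωB97X-D/def2-TZVP//B3LYP-D3(BJ)/def2-SVP, in electronic energy in the gas phase, raises the barrier, counted from the separated molecules, by 3.3 kcal/mol.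

Continuum solvent comes last, first for the polar medium. Going from the gas phase to a conductor-like polarizable continuum model of acetonitrile at B3LYP-D3(BJ)/def2-SVP, in electronic energy, moves the barrier, counted from the separated molecules, by 0.5 kcal/mol: the two values count as about the same, and going from the gas phase to the SMD (solvation model based on density) continuum model of acetonitrile at B3LYP-D3(BJ)/def2-SVP, in electronic energy, moves the barrier, counted from the separated molecules, by 0.5 kcal/mol: the two values count as about the same. The other medium goes the same way through both models. Going from the gas phase to a conductor-like polarizable continuum model of toluene at B3LYP-D3(BJ)/def2-SVP, in electronic energy, moves the barrier, counted from the separated molecules, by 0.3 kcal/mol: the two values count as about the same, and going from the gas phase to the SMD (solvation model based on density) continuum model of toluene at B3LYP-D3(BJ)/def2-SVP, in electronic energy, moves the barrier, counted from the separated molecules, by 0.7 kcal/mol: the two values count as about the same.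

That leaves where the step leads. The two sides differ by a 0.1 kcal/mol reaction energy between the separate, relaxed molecules of the two sides, in electronic energy at ωB97M-V/def2-TZVP//B3LYP-D3(BJ)/def2-SVP in the gas phase. The blind forecast of -3.0 kcal/mol for the reaction energy in electronic energy between the separate, relaxed molecules of the two sides at ωB97M-V/def2-TZVP//B3LYP-D3(BJ)/def2-SVP in the gas phase came out 3.1 kcal/mol too low. The path itself has a 7.0 kcal/mol reaction energy between the minima at the two ends of the path, in electronic energy at ωB97M-V/def2-TZVP//B3LYP-D3(BJ)/def2-SVP in the gas phase. Its geometry method has a 14.7 kcal/mol reaction energy between the minima at the two ends of the path, in electronic energy at B3LYP-D3(BJ)/def2-SVP in the gas phase.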